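How can one small ring come apart along two different paths, and what tells those paths apart?

Both paths start from the same structure, `CC[C@@:2]1(c2cccc(Cl)c2)[CH2:1][C:3](=O)[O:7]1`, and they differ in which ring bonds they cut. Let us read that structure slowly. The ring has four atoms. Walk around it and you meet C2, which carries the ethyl group and the chlorophenyl group, then the methylene carbon C1, then the carbonyl carbon C3, then the ring oxygen O7, and from O7 you return to C2. On either path two bonds break, and they are opposite each other in the ring. Each ring atom therefore keeps just one of its two ring neighbours. The whole question of the fork is which neighbour it keeps.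

Take the loss of carbon dioxide path. Here C1-C3 breaks and C2-O7 breaks. C1-C2 rises to a double bond, and O7-C3 rises to a double bond. Carbon C3 leaves with its two oxygens as `O=C=O`, while C1 and C2 remain in `[CH2:1]=[C:2](CC)c1cccc(Cl)c1`, with the ethyl and chlorophenyl groups still on C2. Written out, the step is `CC[C@@:2]1(c2cccc(Cl)c2)[CH2:1][C:3](=O)[O:7]1>>CC[C:2](c1cccc(Cl)c1)=[CH2:1].O=[C:3]=[O:7]`.

Now the loss of a ketene path, which cuts the other pair. Here C1-C2 breaks and O7-C3 breaks. C1-C3 rises to a double bond, and C2-O7 rises to a double bond. Carbon C2 keeps O7 as the carbonyl group of `CCC(=O)c1cccc(Cl)c1`, while C1 and C3 leave as `C=C=O`. Written out, the step is `CC[C@:2]1(c2cccc(Cl)c2)[CH2:1][C:3](=O)[O:7]1>>CC[C:2](c1cccc(Cl)c1)=[O:7].O=[C:3]=[CH2:1]`. The reactant drawn here is the mirror image of the one drawn earlier, but either enantiomer can take either path.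

That fork leaves us with open questions. On each path, how far has each breaking bond come at the transition state? Do the two bonds of a pair go at an even pace, or does one run ahead of its partner? How high is each barrier? To talk about progress we need a yardstick. Bond orders are Wiberg bond orders in the IAO basis, at B3LYP-D3(BJ)/def2-SVP.

Back to the loss of carbon dioxide path, where C1-C3 and C2-O7 are the bonds to watch. The optimised structure shows lengths of 1.73 Å for C1-C3 and 2.23 Å for C2-O7 at the transition state of the loss of carbon dioxide path. Turning from distance to bonding, C1-C3 stands at 34% of its change in bond order, and C2-O7 stands at 83% of its change in bond order.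

On the loss of a ketene path, the bonds to watch are C1-C2 and O7-C3. The calculation reaches lengths of 2.42 Å for C1-C2 and 1.62 Å for O7-C3 at the transition state of the loss of a ketene path. In terms of bonding, C1-C2 stands at 71% of its change in bond order, and O7-C3 stands at 43% of its change in bond order.

Now for the heights of the two barriers. Barriers are counted from the reactant at its lowest located minimum; unless something else is named they are given in electronic energy, in the gas phase, at ωB97M-V/def2-TZVP//B3LYP-D3(BJ)/def2-SVP. Setting the two paths side by side, from the loss of a ketene path to the loss of carbon dioxide path the barrier in electronic energy above the reactant at its lowest located minimum at ωB97M-V/def2-TZVP//B3LYP-D3(BJ)/def2-SVP in the gas phase goes down by 16.1 kcal/mol, from 55.2 kcal/mol to 39.1 kcal/mol. The loss of carbon dioxide path is favoured over the loss of a ketene path, of the paths computed.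

What sets the two transition states apart? Start with where each one stands along its path: the transition state is central in both paths. Then take the pairs of breaking bonds, one path at a time. At the transition state of the loss of carbon dioxide path, C1-C3 is less advanced than C2-O7. Turning to the rival path, at the transition state of the loss of a ketene path, C1-C2 is further along than O7-C3.

And how do the products of the two paths compare with each other? The reaction energy in electronic energy between the separate, relaxed molecules of the two sides at ωB97M-V/def2-TZVP//B3LYP-D3(BJ)/def2-SVP in the gas phase on the loss of carbon dioxide path, -6.2 kcal/mol, is lower than that on the loss of a ketene path, 27.6 kcal/mol.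

One closing comparison is for you to set beside the gap from earlier: the barrier in electronic energy above the reactant at its lowest located minimum at B3LYP-D3(BJ)/def2-SVP in the gas phase on the loss of carbon dioxide path, 33.2 kcal/mol, is lower than that on the loss of a ketene path, 48.4 kcal/mol.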